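`CC(C)([C:1](O)=[O:3])[CH:2]([NH2:8])[CH3:6]`

Reading the drawing: C1 is the carboxyl carbon, with its hydroxyl group and its double bond to O3; C2 bears the amino group on N8, the methyl carbon C6 and one hydrogen; and a carbon with two methyl groups of its own links C1 to C2: `CC(C)([C:1](O)=[O:3])[CH:2]([NH2:8])[CH3:6]>>[H]/[N:8]=[CH:2]/C(C)(C)[C:1](O)([OH:3])[CH3:6]`. Sorted by what happens to the bonds, this step stands with steps that start from one molecule, from a public data set, recomputed alike, in which likewise a carbon-carbon bond forms, a hydrogen-oxygen bond forms, a carbon-carbon bond breaks, a hydrogen-nitrogen bond breaks, a carbon-nitrogen single bond becomes a double bond and a carbon-oxygen double bond becomes a single bond. The sorting looks at the changing bonds and at which of them share an atom, at nothing beyond in the molecule; the members hold up to 10 non-hydrogen atoms. The reactant is a beta-amino acid, and N8 carries two hydrogens, one of them H8. Two bonds break: C2-C6 breaks, which takes the methyl carbon off C2, and N8-H8 breaks, which takes H8 off the nitrogen. Two bonds form: C6-C1 forms, which puts that methyl carbon on the carboxyl carbon, and O3-H8 forms, which puts H8 on the carbonyl oxygen. C1-O3 drops to a single bond and C2-N8 rises to a double bond. At the saddle point, the reacting atoms C1, O3, H8, N8, C2 and C6 form a ring of six atoms. The product is new at both ends: C2 now bears one hydrogen and a double bond to N8, an imine with one hydrogen on its nitrogen; C1 now bears the methyl carbon C6 and two hydroxyl groups, a geminal diol. The geometries come from B3LYP-D3(BJ)/def2-SVP; the barriers, electronic energies in the gas phase, count from the minimum at the reactant end of the path. The barrier of this step: 75.7 kcal/mol at B3LYP/def2-SVP; 74.8 kcal/mol at B3LYP-D3(BJ)/def2-SVP; the move, -0.9 kcal/mol. That move has a median of -0.8 kcal/mol in its class (60 steps computed alike) and runs from -2.0 kcal/mol to +0.3 kcal/mol in eight of ten: this step lies inside that span. A median move of -0.8 kcal/mol is less than the scatter around it: the allowance counts for more than the median; take the barrier at B3LYP/def2-SVP of a next step computed alike and add the median of its class; the barrier at B3LYP-D3(BJ)/def2-SVP should lie within 1.2 kcal/mol of that: in the class itself that held for eight of ten or more of the steps. This step itself: 75.7 kcal/mol at B3LYP/def2-SVP against 74.8 kcal/mol at B3LYP-D3(BJ)/def2-SVP, 0.9 kcal/mol apart; with the median added 74.9 kcal/mol, 0.1 kcal/mol apart: within the allowance. This step is one of the 60 steps counted.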